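`CS(=O)(=O)[C:5]([CH:9]=[CH2:8])=[CH2:2].O=C1NC(=O)[CH:3]=[CH:4]1`

Start with the ring in which the bonds change: at the saddle point the reacting atoms form a ring of six, C2, C5, C9, C8, C4 and C3. Here is the step as drawn: `CS(=O)(=O)[C:5]([CH:9]=[CH2:8])=[CH2:2].O=C1NC(=O)[CH:3]=[CH:4]1>>CS(=O)(=O)[C:5]1=[CH:9][CH2:8][C@H:4]2C(=O)NC(=O)[C@H:3]2[CH2:2]1`

What do you see on the left? In one molecule, C5 carries a methylsulfonyl group and a double bond to C2. C5 is also joined to C9, and C9 has a double bond to C8. The other molecule is a five-membered ring with a nitrogen between two carbonyl groups, and its remaining two ring atoms, C3 and C4, share a double bond.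

Now read across to the right. Which bonds must change? Two bonds form, C8-C4 and C2-C3. C4-C3 drops to a single bond, C5-C2 drops to a single bond, and C8-C9 drops to a single bond. C9-C5 rises to a double bond, and the methylsulfonyl group stays on C5. The step drawn here, read from left to right, is a Diels-Alder reaction. The transition state is endo.

Its geometry, like that of the minima on both sides, was optimised at B3LYP-D3(BJ)/def2-SVP, and every other level you meet here is a single point on those geometries. That leaves three questions open. How high is the barrier? How far does the number shift when you leave the geometry's own level? And how much energy does the whole reaction release?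

What follows is electronic energy at B3LYP-D3(BJ)/def2-SVP in the gas phase wherever nothing else is named, with each barrier counted from the separated molecules. Take the shifts one level at a time, and write each one down. For your first stop, going from B3LYP-D3(BJ)/def2-SVP to B3LYP/6-31G(d)//B3LYP-D3(BJ)/def2-SVP, in electronic energy in the gas phase, raises the barrier, counted from the separated molecules, by 14.0 kcal/mol. Second, going from B3LYP-D3(BJ)/def2-SVP to B3LYP-D3(BJ)/def2-TZVP//B3LYP-D3(BJ)/def2-SVP, in electronic energy in the gas phase, raises the barrier, counted from the separated molecules, by 4.8 kcal/mol. Third, going from B3LYP-D3(BJ)/def2-SVP to M06-2X/6-31G(d)//B3LYP-D3(BJ)/def2-SVP, in electronic energy in the gas phase, raises the barrier, counted from the separated molecules, by 3.7 kcal/mol. And for the last level on your list, going from B3LYP-D3(BJ)/def2-SVP to ωB97X-D/def2-TZVP//B3LYP-D3(BJ)/def2-SVP, in electronic energy in the gas phase, raises the barrier, counted from the separated molecules, by 9.5 kcal/mol.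

With the shifts on your page, what are the barriers themselves? In the calculation, keeping the structures of the saddle point and of the minima on both sides as B3LYP-D3(BJ)/def2-SVP gave them, the barrier in electronic energy above the separated molecules in the gas phase is 3.7 kcal/mol at B3LYP-D3(BJ)/def2-SVP, 17.7 kcal/mol at B3LYP/6-31G(d), 8.5 kcal/mol at B3LYP-D3(BJ)/def2-TZVP, 7.4 kcal/mol at M06-2X/6-31G(d) and 13.2 kcal/mol at ωB97X-D/def2-TZVP.

Now turn to the two ends of the path. What is the reaction energy? The geometry's own level gives a reaction energy of -54.2 kcal/mol between the separate, relaxed molecules of the two sides, in electronic energy at B3LYP-D3(BJ)/def2-SVP in the gas phase. Keep the same order of levels as before, and the calculation next has a reaction energy of -44.2 kcal/mol between the separate, relaxed molecules of the two sides, in electronic energy at B3LYP/6-31G(d)//B3LYP-D3(BJ)/def2-SVP in the gas phase. Then comes a reaction energy of -46.3 kcal/mol between the separate, relaxed molecules of the two sides, in electronic energy at B3LYP-D3(BJ)/def2-TZVP//B3LYP-D3(BJ)/def2-SVP in the gas phase. Your next entry is a reaction energy of -58.4 kcal/mol between the separate, relaxed molecules of the two sides, in electronic energy at M06-2X/6-31G(d)//B3LYP-D3(BJ)/def2-SVP in the gas phase. The list closes with a reaction energy of -54.5 kcal/mol between the separate, relaxed molecules of the two sides, in electronic energy at ωB97X-D/def2-TZVP//B3LYP-D3(BJ)/def2-SVP in the gas phase.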